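Groups first, read straight off the drawing: `CCOC(=O)[C:7]#[N+:4][O-:2].C[C:8]#[CH:3]>>CCOC(=O)[c:7]1[n:4][o:2][cH:3][c:8]1C`. An ethyl ester group sits directly on C7, the carbon end of the nitrile oxide. C7 is triple-bonded to N4, which carries the formal plus charge, and N4 is joined to O2, which carries the formal minus charge. The other molecule is propyne: a methyl group sits on C8, a single hydrogen sits on the terminal carbon C3, and the triple bond joins these two carbons. So the ester group stands on one reacting carbon and the methyl group on another, while C3 carries only its hydrogen. Two bonds form: C7-C8 joins the ester-bearing carbon to the methyl-bearing carbon, and O2-C3 joins the oxygen to the terminal carbon. No bond breaks. In a Kekulé drawing of the product, the triple bonds C7-N4 and C8-C3 each become double bonds, and N4 and O2 lose their formal charges. What is new in the product is an isoxazole ring of five atoms. C7 now bears the ester group and sits beside C8 with its methyl group, and C3 keeps its hydrogen.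

We have computed 47 reactions of this reaction's class ourselves and counted them into a card (the numbers of one class's reactions, counted together); as drawn, each of them is a 1,3-dipolar cycloaddition of a nitrile oxide to an alkyne; without exception they pair a nitrile oxide with a terminal alkyne; of each the card counts the path that bonds the substituted carbon of the alkyne to the carbon end of the dipole. At ωB97M-V/def2-TZVP//B3LYP-D3(BJ)/def2-SVP in the gas phase, all energies are electronic; a barrier counts from the separated molecules. The card's barriers: median 14.2 kcal/mol; eight in ten from 10.7 kcal/mol to 16.7 kcal/mol. The card's test on itself: each member is left out in turn and given the median of the others; the mean absolute error is 1.9 kcal/mol, and 66% of the estimates lie within two kcal/mol. Made without this reaction, the estimate is 14.2 kcal/mol. Computed, this reaction's barrier comes to 15.4 kcal/mol. Of the card's barriers eight in ten fill a range, and this one lies inside it. At 1.2 kcal/mol too low, the estimate's miss is smaller than the card's mean error of 1.9 kcal/mol. At the saddle point, C7-C8 measures 2.20 Å to 2.29 Å in eight of ten of the card's reactions, 2.25 Å by the card's estimate and 2.26 Å in the calculation; O2-C3 measures 2.26 Å to 2.39 Å in eight of ten of the card's reactions, 2.32 Å by the card's estimate and 2.35 Å in the calculation.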